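Look at the groups on the reacting atoms in the reaction as drawn: `[BH3-:6][NH3+:8].C[C:5](C)=[N:4]c1cccc(F)c1>>[BH2:6][NH2:8].C[CH:5](C)[NH:4]c1cccc(F)c1`. The step drawn here, read from left to right, is a transfer of two hydrogens from an amine borane to an imine. What carries the two hydrogens on the left? You have the amine borane `[BH3-:6][NH3+:8]`, where boron B6 holds three hydrogens, H6 among them, and nitrogen N8 holds three, H8 among them; B6 bears the formal negative charge and N8 the formal positive one. And its partner? That is the imine `C[C:5](C)=[N:4]c1cccc(F)c1`: C5 bears two methyl groups and is double-bonded to N4, and N4 bears a phenyl ring with a fluorine meta to the nitrogen. What do you find on the right? There stands `[BH2:6][NH2:8]`, where B6 and N8 each carry two hydrogens and neither carries a formal charge, and beside it the amine `C[CH:5](C)[NH:4]c1cccc(F)c1`. Which bonds are new? You get H6-C5 and H8-N4. Which are gone? You lose B6-H6 and H8-N8. H6 passes from B6 to C5, and H8 passes from N8 to N4, while C5-N4 drops to a single bond. On the product side, C5 carries two methyl groups, the former H6 and N4, and N4 carries the ring, the former H8 and C5.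

One set of geometries, optimised at B3LYP-D3(BJ)/def2-SVP, serves both levels; by reaction energy is meant the difference between the separate, relaxed molecules of the two sides; the comparison is of electronic energies in the gas phase. For this step the calculation gives a reaction energy of -29.6 kcal/mol at B3LYP-D3(BJ)/def2-SVP and of -27.8 kcal/mol at B3LYP-D3(BJ)/def2-TZVP: the reaction energy shifts by +1.8 kcal/mol. Within the class, over 127 counted steps, the median shift is +1.1 kcal/mol, with eight of ten between +0.5 kcal/mol and +1.8 kcal/mol; this step, one of those counted, lies at the upper end of that span. For a further step of this class, the class's rule gives its reaction energy at B3LYP-D3(BJ)/def2-TZVP as the one at B3LYP-D3(BJ)/def2-SVP plus 1.1 kcal/mol; the margin is 0.7 kcal/mol, that span's farthest reach from its median; what the margin covers is the shift's spread among the counted steps, not the error of either level. Worked on this step, -29.6 kcal/mol plus 1.1 kcal/mol makes -28.5 kcal/mol; the calculation at B3LYP-D3(BJ)/def2-TZVP has -27.8 kcal/mol, a gap of 0.7 kcal/mol, inside the margin.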